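Here is the step as drawn: `FC(F)(F)[C:4]([CH:5]=[CH2:7])=[CH2:2].CCC(=O)/[CH:9]=[CH:6]\C>>CCC(=O)[C@@H:9]1[CH2:7][CH:5]=[C:4](C(F)(F)F)[CH2:2][C@@H:6]1C`. A trifluoromethyl group sits on C4, the inner carbon next to the methylene end C2. On the other partner, a propanoyl group sits on C9 and a methyl group sits on C6, the two carbons of its double bond. C7-C9 and C2-C6 are the two new bonds, and they close a ring of six carbons. In that ring C5-C4 is drawn as the double bond, while C2-C4, C5-C7 and C9-C6 drop to single bonds. The step drawn here, read from left to right, is a Diels-Alder reaction.

As a synthetic chemist, I want one figure for the barrier of this step. How high is it, which kind of energy does that figure quote, and from what starting point is it counted?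

To begin with the convention, here the level is ωB97M-V/def2-TZVP//B3LYP-D3(BJ)/def2-SVP in the gas phase, energies are told in electronic energy and a barrier is measured from the separated molecules, save where something else is named. The step carries a barrier of 18.6 kcal/mol above the separated molecules, in electronic energy at ωB97M-V/def2-TZVP//B3LYP-D3(BJ)/def2-SVP in the gas phase. Zero-point energy comes next, and the step shows a barrier of 20.6 kcal/mol above the separated molecules, in electronic energy with zero-point energy at ωB97M-V/def2-TZVP//B3LYP-D3(BJ)/def2-SVP in the gas phase. Enthalpy brings a barrier of 19.8 kcal/mol above the separated molecules, in enthalpy at ωB97M-V/def2-TZVP//B3LYP-D3(BJ)/def2-SVP in the gas phase.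

The next figure is the one that goes into the rate of a step: the height of the saddle point over the starting point of the count at a set temperature and pressure. The calculation arrives at a barrier of 34.0 kcal/mol above the separated molecules, in free energy (harmonic, 1 atm) at ωB97M-V/def2-TZVP//B3LYP-D3(BJ)/def2-SVP in the gas phase. The treatment of low modes brings a barrier of 35.0 kcal/mol above the separated molecules, in free energy (low modes after Grimme, 1 atm) at ωB97M-V/def2-TZVP//B3LYP-D3(BJ)/def2-SVP in the gas phase. The standard state is the remaining switch, and the harmonic treatment now comes to a barrier of 32.1 kcal/mol above the separated molecules, in free energy (harmonic, 1 M) at ωB97M-V/def2-TZVP//B3LYP-D3(BJ)/def2-SVP in the gas phase. With the low modes treated on that same standard state, the step has a barrier of 33.2 kcal/mol above the separated molecules, in free energy (low modes after Grimme, 1 M) at ωB97M-V/def2-TZVP//B3LYP-D3(BJ)/def2-SVP in the gas phase.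

All of those figures start from the two molecules apart. The two partners also form a complex at the reactant end of the path, and that minimum is a starting point of its own. From the complex, the step has a barrier of 20.8 kcal/mol above the complex of the two partners, in electronic energy at ωB97M-V/def2-TZVP//B3LYP-D3(BJ)/def2-SVP in the gas phase. The same zero, with the low modes treated, yields a barrier of 24.3 kcal/mol above the complex of the two partners, in free energy (low modes after Grimme, 1 atm) at ωB97M-V/def2-TZVP//B3LYP-D3(BJ)/def2-SVP in the gas phase.

How far apart do the two zeros lie? Counted from the complex of the two partners the barrier in electronic energy at B3LYP-D3(BJ)/def2-SVP in the gas phase is 3.5 kcal/mol higher than counted from the separated molecules. Keep basis-set superposition in mind: with a double-zeta basis, partners that sit close use each other's basis functions, so the complex and the saddle point both come out a few kcal/mol too low relative to the separated molecules.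

Where does the step lead? The step has a -45.3 kcal/mol reaction energy between the minima at the two ends of the path, in electronic energy at ωB97M-V/def2-TZVP//B3LYP-D3(BJ)/def2-SVP in the gas phase. The ring closure shows a -41.7 kcal/mol reaction energy between the minima at the two ends of the path, in electronic energy at B3LYP-D3(BJ)/def2-SVP in the gas phase.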